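Let us begin with the drawing, and with what sits on the atoms that react. Here is the step with its labels: `CC(=O)[CH:6]=[N+:4]=[N-:1].CC/[CH:9]=[CH:2]/C>>CC[C@H:9]1[N:1]=[N:4][C@H:6](C(C)=O)[C@@H:2]1C`. Start on the left, with `CC(=O)[CH:6]=[N+:4]=[N-:1]`. What does C6 carry? One hydrogen and an acetyl group: a carbonyl carbon with a methyl group on it, bonded straight to C6. C6 is also bonded to the central nitrogen N4, which carries the formal plus charge. N4 is bonded to the terminal nitrogen N1, which carries the formal minus charge and no other group. Now take the second molecule, `CC/[CH:9]=[CH:2]/C`. You see a double bond between C9 and C2, drawn trans. C9 carries one hydrogen and an ethyl group, and the methylene end of that ethyl group is the atom next to C9. C2 carries one hydrogen and a methyl group. Neither carbon of this double bond carries a carbonyl group or a heteroatom.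

The step drawn here, read from left to right, is a 1,3-dipolar cycloaddition of a diazo compound to an alkene.

What has to happen between these atoms? Compare the two sides of the arrow. Two bonds form. C6-C2 joins the diazo carbon to the alkene carbon with the methyl group. N1-C9 joins the terminal nitrogen to the alkene carbon with the ethyl group. Notice the pairing: the carbon with the acetyl group meets the carbon with the methyl group, and the carbon with the ethyl group ends up on nitrogen. C6-N4 drops to a single bond, and C2-C9 drops to a single bond. What about N4-N1? You find it drawn as a double bond on both sides of the arrow, and the formal charges on N4 and N1 are absent from the product.

Now walk round that product, `CC[C@H:9]1[N:1]=[N:4][C@H:6](C(C)=O)[C@@H:2]1C`. It is a ring of five atoms: from C9 to N1, on to N4, on to C6, on to C2 and back to C9. C9 keeps its ethyl group, C6 its acetyl group and C2 its methyl group, each beside one hydrogen. The two nitrogens stand side by side, with C9 and C6 on either flank, and C2 stands between C6 and C9. All three ring carbons are stereocentres as drawn.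

Counted from the complex of the two partners, the energies are electronic, at B3LYP-D3(BJ)/def2-SVP in the gas phase; how far a bond has come is measured by the share made of its change in Wiberg bond order from end to end of the path. 23.0 kcal/mol up to the saddle point, -18.5 kcal/mol from end to end of the path. At the saddle point C6-C2 measures 2.27 Å (bond order 0.35) and N1-C9 measures 2.16 Å (bond order 0.36). At the saddle point the two forming bonds have come 36% of their way on the mean; its class, 657 steps computed alike, has a median of 34%, with eight of ten from 27% to 39%: this step lies inside that span. These steps split at their median reaction energy, -23.3 kcal/mol: the more downhill half has its saddle points at a median of 32%, the other half at 37%: in this class the bonds have come less far at the saddle points of the more downhill steps; this step is of the less downhill half. Its class beside two others computed alike, in the order of their median reaction energies; each gives that median and the median of how far the bonds have come at the saddle points: 205 steps of the kind a 1,3-dipolar cycloaddition of a nitrile sulfide to an alkyne: -75.4 kcal/mol, 18%; this step's own class, 657 steps: -23.3 kcal/mol, 34%; 58 steps of the kind a 1,5-electrocyclisation of a vinyldiazo compound to a 3H-pyrazole: -2.4 kcal/mol, 41%. Within 7 points of the median of this step's class: there lie eight of ten or more of its steps, and so much a next step of the class has to allow for; less far the more downhill that next step is. For steps of this kind the more reliable ωB97M-V/def2-TZVP puts the reaction energy about 8 kcal/mol lower than B3LYP-D3(BJ)/def2-SVP does, which would make it about -26 kcal/mol for this step. At ωB97M-V/def2-TZVP the median reaction energy for this step's class would be about -31 kcal/mol in place of -23.3 kcal/mol. At ωB97M-V/def2-TZVP the median reaction energy for the 1,3-dipolar cycloaddition of a nitrile sulfide to an alkyne would be about -83 kcal/mol in place of -75.4 kcal/mol. At ωB97M-V/def2-TZVP the median reaction energy for the 1,5-electrocyclisation of a vinyldiazo compound to a 3H-pyrazole would be about -9 kcal/mol in place of -2.4 kcal/mol.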